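The alkyne `CC(C)[C:5]#[CH:1]` ends in a carbon-carbon triple bond between C1 and C5. C1 is the terminal carbon and bears one hydrogen; C5 bears no hydrogen and is bonded to the methine carbon of an isopropyl group. The borane `C1CO[BH:4]O1` has B4 in a five-membered ring with two oxygens and two methylene carbons. B4 is bonded to both oxygens, and its third substituent is the hydrogen H4. The reaction as drawn is `CC(C)[C:5]#[CH:1].C1CO[BH:4]O1>>CC(C)[C:5](=[CH2:1])[B:4]1OCCO1`. As drawn, from left to right, this step is a hydroboration of an alkyne by a free monomeric borane, boron and hydrogen adding to one side over four centres. The reacting atoms are C1 and C5 of the alkyne and B4 and H4 of the borane. Boron bonds to the substituted carbon: the bond C5-B4 forms, between the carbon bearing the isopropyl group and the boron bearing the two ring oxygens. H4 bonds to the terminal carbon: the bond C1-H4 forms. The bond B4-H4 breaks, and C5-C1 drops to a double bond. The product is an alkene with a methylene end at C1, which now bears the former H4 beside its original hydrogen. C5 now bears the isopropyl group and B4, and B4 bears C5 in the place that H4 held. In this class two molecules meet at the saddle point; its barriers here are measured from the separated molecules, at B3LYP-D3(BJ)/def2-SVP, on that level's own geometries and harmonic frequencies, each gas ideal at 1 atm, 298.15 K. To the electronic barrier are added the changes in zero-point energy and thermal enthalpy and the entropy term, which is minus the temperature times the change in entropy. A correction of +12.6 kcal/mol leads from this step's barrier of 30.0 kcal/mol in electronic energy to 42.6 kcal/mol in free energy. Two molecules become one unit at the saddle point, so free motion turns into vibration: the entropy term alone comes to +12.9 kcal/mol. 126 steps counted for the class: a median correction of +12.8 kcal/mol, four in five between +11.2 kcal/mol and +14.2 kcal/mol; this step's correction lies inside that range. With 12.8 kcal/mol added, the electronic barrier met the barrier in free energy within 1.6 kcal/mol in at least four of five counted steps; the same serves for a further step of the class. Applied here the rule yields 42.8 kcal/mol, the calculation 42.6 kcal/mol; that leaves 0.2 kcal/mol, which is inside the margin.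

How often such an estimate holds was counted on some computed cases of the class; for further cases it may hold less often.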